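`C[C:2]1=[N+:9]([O-:8])CCC1.C/[CH:5]=[CH:1]/C`

Let us start with what stands on the board. The first molecule is a five-membered ring: C2 carries a methyl group and is double-bonded to N9, N9 bears a formal positive charge and carries O8, and O8 bears a formal negative charge. Three methylene groups lead from N9 around the ring and back to C2. The second molecule is a chain of four carbons: C5 and C1 are joined by a double bond, and each holds one hydrogen and one methyl group. C2 holds no hydrogen at all.

Written out, the reaction is `C[C:2]1=[N+:9]([O-:8])CCC1.C/[CH:5]=[CH:1]/C>>C[C@:2]12CCC[N:9]1[O:8][C@H:1](C)[C@H:5]2C`.

As drawn, from left to right, this step is a 1,3-dipolar cycloaddition of a nitrone to an alkene.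

Reading across the arrow, C2-C5 forms and O8-C1 forms, two new bonds in the same step. C2-N9 drops to a single bond, and C5-C1 drops to a single bond. On the right, the formal charges on N9 and O8 are gone, O8 stands between N9 and C1, and C2 is bonded to its methyl group, a ring methylene, N9 and C5. At the saddle point the reacting atoms form a ring of five atoms.

That saddle point and the minima on both sides are optimised at B3LYP-D3(BJ)/def2-SVP, and every other level on our board is a single point on those geometries. So we have some open questions. If we keep these structures and change the level, what happens to the barrier? How high above the separated molecules does each level place this saddle point? And what reaction energy does each level give for the same two sides?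

We need a convention before we write any energy down. Here the level is B3LYP-D3(BJ)/def2-SVP in the gas phase, energies are told in electronic energy and a barrier is measured from the separated molecules, save where something else is named.

We take the shifts one line at a time, and from B3LYP-D3(BJ)/def2-SVP to M06-2X/6-311+G(d,p)//B3LYP-D3(BJ)/def2-SVP the barrier, counted from the separated molecules, rises by 3.4 kcal/mol; both barriers are in electronic energy in the gas phase. On the next line of the board, from B3LYP-D3(BJ)/def2-SVP to ωB97M-V/def2-TZVP//B3LYP-D3(BJ)/def2-SVP the barrier, counted from the separated molecules, rises by 4.8 kcal/mol; both barriers are in electronic energy in the gas phase. And on the line under it, from B3LYP-D3(BJ)/def2-SVP to ωB97X-D/def2-TZVP//B3LYP-D3(BJ)/def2-SVP the barrier, counted from the separated molecules, rises by 7.0 kcal/mol; both barriers are in electronic energy in the gas phase.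

Now we turn from the shifts to the barriers themselves, in the same order of levels. With the saddle point and the minima on both sides kept as optimised at B3LYP-D3(BJ)/def2-SVP, the barrier in electronic energy above the separated molecules in the gas phase comes to 12.1 kcal/mol at B3LYP-D3(BJ)/def2-SVP, 15.5 kcal/mol at M06-2X/6-311+G(d,p), 16.9 kcal/mol at ωB97M-V/def2-TZVP and 19.1 kcal/mol at ωB97X-D/def2-TZVP.

The same structures also answer our remaining question, the energy between the two sides of the reaction as drawn.

We begin with a reaction energy of -24.4 kcal/mol between the separate, relaxed molecules of the two sides, in electronic energy at B3LYP-D3(BJ)/def2-SVP in the gas phase. Beside it we write a reaction energy of -30.5 kcal/mol between the separate, relaxed molecules of the two sides, in electronic energy at M06-2X/6-311+G(d,p)//B3LYP-D3(BJ)/def2-SVP in the gas phase. Then comes a reaction energy of -30.2 kcal/mol between the separate, relaxed molecules of the two sides, in electronic energy at ωB97M-V/def2-TZVP//B3LYP-D3(BJ)/def2-SVP in the gas phase. The final line on the board holds a reaction energy of -25.9 kcal/mol between the separate, relaxed molecules of the two sides, in electronic energy at ωB97X-D/def2-TZVP//B3LYP-D3(BJ)/def2-SVP in the gas phase.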